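What has to happen in `C[Si-:8](C)[S@@H+:7]CCc1cccc(F)c1>>C[SiH:8](C)[S:7]CCc1cccc(F)c1`: is it making Si8-H7 and breaking S7-H7, and what becomes of the two formal charges?

The step drawn here, read from left to right, is a shift of a hydrogen from sulfur to silicon in the Lewis adduct of a silylene with a single thiol molecule, the second half of the insertion into the S-H bond, computed in the gas phase.

Yes, Si8-H7 forms and S7-H7 breaks, one bond of each kind, and H7 is the atom the two bonds share. Si8 and S7 are directly bonded in both drawings, on either side of the arrow.

Take the left side of the arrow. The reactant is one overall neutral molecule that carries two formal charges, minus on Si8 and plus on S7. Si8 has three bonds as drawn, two of them to methyl groups, and holds no hydrogen. S7 also has three bonds, and it is drawn as a stereocentre. Its carbon substituent is a two-carbon chain that ends in a benzene ring, and the ring bears a fluorine meta to that chain.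

Now take the right side. The product is again one molecule, a silyl sulfide, and no atom in it carries a formal charge. Si8 now has four bonds, the new one being Si8-H7. S7 has two bonds, and its drawing carries no stereo mark.

The class is one in which one molecule becomes another; a single level serves throughout, B3LYP-D3(BJ)/def2-SVP in the gas phase, for geometries and harmonic frequencies too; both reaction energies are differences between the reactant and the product, each at its lowest located minimum, product side less reactant side.

This step has an electronic reaction energy of -54.1 kcal/mol; with zero-point energy it stands at -53.0 kcal/mol: a correction of +1.1 kcal/mol.

Every vibration keeps some energy even at absolute zero, its zero-point energy, and the correction is the change of that energy; the number of molecules stays the same, so no free motion is traded for vibration: the correction comes from vibrations that have grown stiffer or softer.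

Taking every class together, over 17,607 computed steps in which one molecule becomes another, none larger than 26 non-hydrogen atoms, the median correction is 0.0 kcal/mol, four in five from -0.9 kcal/mol to +1.9 kcal/mol; for a step whose class is not counted, that gives the rule by the count of molecules: the electronic reaction energy as it stands, margin 1.9 kcal/mol.

Among 141 counted steps of this class the median correction is +0.8 kcal/mol; +0.7 kcal/mol to +1.0 kcal/mol holds four in five; this step lies over that range.

To estimate the reaction energy with zero-point energy of a further step of this class, add 0.8 kcal/mol to its electronic reaction energy and allow a margin of 0.2 kcal/mol, and at least four in five of the counted corrections lie that near the median; the two margins come from how far the corrections scatter; the error of the level itself is in neither.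

On this step the rule by the count of molecules adds nothing: -54.1 kcal/mol against -53.0 kcal/mol computed, 1.1 kcal/mol apart, inside the count's margin of 1.9 kcal/mol.

With the class's median instead, -54.1 kcal/mol plus 0.8 kcal/mol makes -53.3 kcal/mol, 0.3 kcal/mol away from the computed -53.0 kcal/mol, outside the class's margin of 0.2 kcal/mol; the nearer estimate is the class's.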